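In the reaction as drawn, `C=[CH:1]O.[H]/N=[CH:5]\[NH2:3]>>N=[CH2:5].C=[C:1](O)[NH2:3]`, C1 carries a hydroxyl group, a doubly bonded methylene end and the hydrogen H1, while C5 carries the amino nitrogen N3, a doubly bonded imine nitrogen and a hydrogen of its own. A class here gathers steps in which the same bonds change; in this step a carbon-hydrogen bond forms, a carbon-nitrogen bond forms, a carbon-hydrogen bond breaks and a carbon-nitrogen bond breaks; its fellow members are steps that start from two molecules, from a public data set, recomputed here. The sorting looks at the changing bonds and at which of them share an atom, at nothing beyond in the molecules; the members hold up to 9 non-hydrogen atoms. The molecule that holds C1 is ethenol, `C=[CH:1]O`, an enol of two carbons. The molecule that holds C5 is formamidine, `[H]/N=[CH:5]\[NH2:3]`, in which the imine nitrogen bears one hydrogen and N3 bears two. H1 and N3 are the two atoms that change partners between these molecules. C1-H1 breaks and N3-C5 breaks, while C5-H1 forms and N3-C1 forms, in the same step. At the saddle point, C1, H1, C5 and N3 form a ring of four atoms. C5 now bears the former H1 in place of N3, and the product that holds it is methanimine, `C=N`. C1 now bears N3 in place of H1, and the product that holds it is `C=C(N)O`, in which the hydroxyl group and the amino group share one carbon. The geometries come from B3LYP-D3(BJ)/def2-SVP; the barriers, electronic energies in the gas phase, count from the separated molecules. This step's barrier reads 88.3 kcal/mol at M06-2X/def2-TZVP and 89.2 kcal/mol at ωB97M-V/def2-TZVP, a move by +0.9 kcal/mol. That move has a median of +1.0 kcal/mol in its class (60 steps computed alike) and runs from -0.5 kcal/mol to +1.5 kcal/mol in eight of ten: this step lies inside that span. The class's median move, +1.0 kcal/mol, is smaller than the allowance, so it is the allowance that counts; take the barrier at M06-2X/def2-TZVP of a next step computed alike and add the median of its class; the barrier at ωB97M-V/def2-TZVP should lie within 1.5 kcal/mol of that: in the class itself that held for eight of ten or more of the steps. Taken as it is, this step's barrier at M06-2X/def2-TZVP misses the one at ωB97M-V/def2-TZVP by 0.9 kcal/mol; with the median added it reads 89.3 kcal/mol and misses by 0.1 kcal/mol: within the allowance. The 60 steps counted include this step.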